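The bonds that have to be made and broken can be named from the labels of the reaction as drawn, `C[C@@H:4]1[O:8][C:3](=O)[CH2:5][CH:2]=[C:9]1c1ccc(Cl)cc1>>C/[CH:4]=[C:9](/c1ccc(Cl)cc1)[CH:2]=[CH2:5].O=[C:3]=[O:8]`. C5-C3 and C4-O8 break. No two atoms that were unconnected become bonded; what is made is order on bonds already present. C5-C2, C9-C4 and O8-C3 each rise to a double bond, and C2-C9 drops to a single bond. Those six bonds are every bond of the ring in `C[C@@H:4]1[O:8][C:3](=O)[CH2:5][CH:2]=[C:9]1c1ccc(Cl)cc1`, a six-membered ring that runs C4, O8, C3, C5, C2, C9 and back to C4. C3 is the carbonyl carbon of a cyclic ester, and O8 is the ring oxygen of that ester. C5 is the methylene group between C3 and C2. C2 and C9 share the one carbon-carbon double bond of the ring, C9 bears the chlorophenyl group, and C4 bears the methyl group and a hydrogen. With C5-C3 and C4-O8 cut, the fragment of C3, O8 and the carbonyl oxygen leaves as carbon dioxide, `O=C=O`. The remaining four ring carbons form an open chain in the order C5, C2, C9, C4, and that chain is the diene `[CH2:5]=[CH:2]/[C:9](=[CH:4]\C)c1ccc(Cl)cc1`: a methylene end at C5, the single bond C2-C9 in the middle, and the methyl group at C4. C4 is a stereocentre in the reactant and a carbon of a double bond in the diene, and the chlorophenyl group stays on C9 throughout. All of these changes belong to the same step. How high is its saddle point above the reactant end of the path?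

No structure was relaxed in a solvent: each number there rests on single points at the gas-phase geometries and is set against the gas phase; energies are electronic, at B3LYP-D3(BJ)/def2-SVP, the barrier counted from the minimum at the reactant end of the path; 0.5 kcal/mol or less counts as about the same. For this step the calculation finds a barrier of 44.8 kcal/mol in the gas phase. Acetonitrile lowers the barrier by 1.8 kcal/mol in the conductor-like model and lowers it by 1.4 kcal/mol in SMD. Toluene lowers the barrier by 0.9 kcal/mol in the conductor-like model and lowers it by 0.6 kcal/mol in SMD. Acetonitrile leaves the barrier 0.9 kcal/mol below where toluene leaves it, both in the conductor-like model. By charge is meant the IAO charge. The labelled atoms are C2, C3, C4, C5, C9 and O8, the members of the ring of `C[C@@H:4]1[O:8][C:3](=O)[CH2:5][CH:2]=[C:9]1c1ccc(Cl)cc1` as drawn, and at them C5-C3 and C4-O8 break, C5-C2, C9-C4 and O8-C3 each rise to a double bond, and C2-C9 drops to a single bond. The labelled atoms bear about as much charge, whatever its sign, at the transition state as at the reactant end of the path. Of every 100 steps computed alike whose labelled atoms bear about as much charge, signs aside, at the transition state, acetonitrile in the conductor-like model lowers the barrier in 46, leaves it about the same in 36 and raises it in 18: this step is one of the 46 with the lower barrier; in SMD acetonitrile lowers this step's barrier.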